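Phenoxy member: `C[C:3](=[S:8])[O:7][c:6]1ccccc1Oc1ccccc1>>C[C:3]([S:8][c:6]1ccccc1Oc1ccccc1)=[O:7]`

Cyano member: `C[C:3](=[S:8])[O:7][c:6]1ccccc1C#N>>C[C:3]([S:8][c:6]1ccccc1C#N)=[O:7]`

The two reactions drawn here belong to one class: read from left to right, each is a 1,3 shift of an aryl group from oxygen to sulfur in O-aryl thiono compounds.

Same in both: a methyl group sits on C3, C3 is double-bonded to S8 and single-bonded to O7, and O7 is bonded to C6, a carbon of a benzene ring. Each starting molecule is an aryl ester of acetic acid with sulfur in place of the double-bonded oxygen. The reacting atoms are the same four in both members: C3, S8, O7 and C6. The C6-S8 bond forms and the C6-O7 bond breaks. C3-O7 rises to a double bond and C3-S8 drops to a single bond. The methyl group stays on C3 and the benzene ring stays intact.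

One group differs, and it stands on the ring carbon right next to C6. That ring carbon gains and loses no bond, which places the varied group next to a reacting atom, on neither side of the bonds that change. In the phenoxy member it carries an ether oxygen bonded to a second, unsubstituted benzene ring. In the cyano member it carries a cyano group, a carbon triple-bonded to a nitrogen.

Products: in each, C3 bears the methyl group, a double bond to O7 and a single bond to S8, and S8 is bonded to C6 of the ring, with the phenoxy or cyano group on the neighbouring ring carbon.

A barrier means, for both members, the height above the reactant at its lowest located minimum; two barriers that lie 1.0 kcal/mol or less apart count as too close to call; the numbers compared are electronic energies at B3LYP-D3(BJ)/def2-SVP; one set of geometries, from the gas phase, serves both media.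

For the phenoxy member the barrier in the gas phase is 41.9 kcal/mol, for the cyano member it is 39.5 kcal/mol; between the two lies a gap of 2.4 kcal/mol, the cyano member being the lower.

In a conductor-like polarizable continuum model of toluene, the phenoxy member has a barrier of 42.0 kcal/mol and the cyano member one of 39.2 kcal/mol; the cyano member's is the lower by 2.8 kcal/mol.

The barriers move by +0.1 kcal/mol for the phenoxy member and by -0.3 kcal/mol for the cyano member between the gas phase and the conductor-like model of toluene; with its sign, as the cyano member's barrier less the phenoxy member's, the gap reads -2.4 kcal/mol and then -2.8 kcal/mol: a move of 0.4 kcal/mol.

Across 177 counted pairs of 162 reactions in this class, 0.2 kcal/mol is the median size of a barrier's move and 0.1 kcal/mol that of a gap's; eight of ten gaps move by 0.3 kcal/mol or less; the order that is called in the gas phase, in 48 pairs, stands in the conductor-like model of toluene in 39, is turned round in none and is too close to call in 9; the class's count takes in this pair too.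

Where a further pair of the class comes in, the estimate of the gap in the conductor-like model of toluene is the gap in the gas phase, to within 0.3 kcal/mol in eight cases of ten; a single barrier is another matter: its median move, 0.2 kcal/mol, is at least twice the gap's, 0.1 kcal/mol; what is counted is what the change of medium does to a pair's gap, not the error of the continuum model.

With 0.4 kcal/mol, the move of this pair's gap lies beyond the allowance of 0.3 kcal/mol; the cyano member has the lower barrier in the gas phase and in the conductor-like model of toluene alike: the order holds.

How often such an estimate holds was counted on some computed cases of the class; for further cases it may hold less often.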